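The question is how high the barrier of the step below lies, how long its two forming bonds are at the transition state, and where on the path that transition state stands.

The forecaster could see the structures, the bonds that change, the level and the medium, and it could see no number of the calculation. The reaction as drawn is `CCOC(=O)[C:5]#[N+:7][S-:1].CS[CH:9]=[CH2:4]>>CCOC(=O)[C:5]1=[N:7][S:1][C@@H:9](SC)[CH2:4]1`. The step drawn here, read from left to right, is a 1,3-dipolar cycloaddition of a nitrile sulfide to an alkene. Partner A is `CCOC(=O)[C:5]#[N+:7][S-:1]`, which bears S1, C5 and N7, and partner B is `[CH2:4]=[CH:9]SC`, which bears C4 and C9. In partner A the chain of atoms runs from C5 through N7 to S1, with the ester group on C5, the formal positive charge on N7 and the formal negative charge on S1. In partner B the methylthio group stands on C9, and C4 is the methylene end. Two bonds form, C5-C4 and S1-C9. C4-C9 drops to a single bond, and C5-N7 is drawn triple on the left and double on the right. The product contains a five-membered ring.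

The forecaster reasoned that the ester group would draw electron density away from C5 and make it the electrophilic end of the dipole. It reasoned that the methylthio group would push electron density onto C4. The forecaster concluded that the main interaction would be nucleophilic C4 approaching electrophilic C5. The forecaster expected the soft, diffuse orbitals of sulfur to bond at long range, and it thought that C9 could hold any incipient positive character. The forecaster expected a fairly short C5-C4 distance and a long S1-C9 distance. The forecaster judged nitrile sulfides to be reactive, high-energy dipoles, and it argued that two strong new bonds would be gained at the cost of two weak pi bonds. The step should therefore be strongly exothermic. The forecaster reasoned that the match of donor alkene and acceptor dipole would ease the climb. With so exothermic a step and forming bonds that should still be long, the transition state should lie early.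

The calculation locates a saddle point with a single imaginary frequency of 264i cm-1, and along the path the bonds change in one stage. The optimised structure there has C5-C4 at 2.22 Å at the transition state. The forecast of 2.20 Å for C5-C4 is 0.02 Å shorter than the calculated value and counts as a hit. At the sulfur end the geometry has S1-C9 at 3.15 Å. The forecast of 2.60 Å for S1-C9 is 0.55 Å shorter than the calculated value. The closed ring has C5-C4 at 1.52 Å at the product end of the path and S1-C9 at 1.87 Å.

The next question is how the two partners meet electronically. Partner B brings the HOMO of partner B at -5.8 eV at B3LYP-D3(BJ)/def2-SVP and the LUMO of partner B at 0.1 eV at B3LYP-D3(BJ)/def2-SVP. Partner A brings the HOMO of partner A at -6.5 eV at B3LYP-D3(BJ)/def2-SVP and the LUMO of partner A at -2.4 eV at B3LYP-D3(BJ)/def2-SVP. The gap from the HOMO of partner B to the LUMO of partner A at B3LYP-D3(BJ)/def2-SVP, 3.5 eV, is smaller than the gap from the HOMO of partner A to the LUMO of partner B at B3LYP-D3(BJ)/def2-SVP, 6.5 eV. For the flow of charge, charges are IAO charges and bond orders are Wiberg bond orders in the IAO basis, at B3LYP-D3(BJ)/def2-SVP. Partner B has given up 0.10 e of charge at the transition state, and partner A has taken up 0.10 e of charge at the transition state.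

Now the energies. What follows is electronic energy with zero-point energy at ωB97M-V/def2-TZVP on geometries from B3LYP-D3(BJ)/def2-SVP in the gas phase wherever nothing else is named, with each barrier counted from the separated molecules. Of the two partners, the electronic distortion energy of partner A at B3LYP-D3(BJ)/def2-SVP in the gas phase, 9.8 kcal/mol, is larger than that of partner B, 2.6 kcal/mol. Against this distortion stands an electronic interaction energy of -14.4 kcal/mol between the two distorted partners at the transition state at B3LYP-D3(BJ)/def2-SVP in the gas phase. The whole step comes with a reaction energy in electronic energy with zero-point energy between the separate, relaxed molecules of the two sides at ωB97M-V/def2-TZVP//B3LYP-D3(BJ)/def2-SVP in the gas phase that comes to -55.7 kcal/mol. The climb to the saddle point comes out as a barrier of 5.2 kcal/mol in electronic energy with zero-point energy above the separated molecules at ωB97M-V/def2-TZVP//B3LYP-D3(BJ)/def2-SVP in the gas phase. The blind forecast of 13.0 kcal/mol for the barrier in electronic energy with zero-point energy above the separated molecules at ωB97M-V/def2-TZVP//B3LYP-D3(BJ)/def2-SVP in the gas phase lies 7.8 kcal/mol over the calculated value.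

How far have the bonds come at the saddle point? The forming bonds show a bond order of 0.28 for C5-C4 at the transition state and a bond order of 0.14 for S1-C9. Beside them stand a bond order of 2.13 for C5-N7 and a bond order of 1.64 for C4-C9. C5-C4 stands at 28% of its change in bond order, and S1-C9 stands at 15% of its change in bond order. On average the two forming bonds stand at 22% of their change in bond order. In the motion across the saddle point, C5-C4 makes up 85% of the stretching of the two forming bonds in the imaginary mode, and S1-C9 makes up 15% of the stretching of the two forming bonds in the imaginary mode. Along the path S1-C9 lags behind C5-C4. As for the position of the saddle point on the path, the blind forecast that the transition state would be early holds: the transition state is early.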